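`C[C:2]1=[C:9](C(F)(F)F)[C:4](=[O:5])[C:10](=[O:6])[N:1]1C>>C/[C:2]([C:9](C(F)(F)F)=[C:4]=[O:5])=[N:1]\C.[C-:10]#[O+:6]`

`C[C:2]1=[C:9](Cl)[C:4](=O)[C:10](=[O:6])[N:1]1C>>C/[C:2]([C:9](Cl)=[C:4]=O)=[N:1]\C.[C-:10]#[O+:6]`

Each of the two reactions drawn here, read from left to right, is a loss of carbon monoxide from a pyrrole-2,3-dione to an imidoylketene.

What stays the same in the trifluoromethyl member and the chloro member is the skeleton: each reactant is a five-membered ring of one nitrogen and four carbons. N1 carries a methyl group and is bonded to C2 and C10. C2 carries a further methyl group and is double-bonded to C9, while C4 and C10 are neighbouring carbonyl carbons, with O6 on C10. In both members two bonds break, N1-C10 and C10-C4, and no new bond forms. The ring opens and C10 departs with O6 as carbon monoxide. In the same step N1-C2 rises to a double bond, C9-C2 drops to a single bond, C4-C9 rises to a double bond and C10-O6 rises to a triple bond. The second product is an open-chain imidoylketene, in which C2 is the imine carbon and C4 is the central ketene carbon, still bearing its oxygen. The one change between the members stands on C9: a trifluoromethyl group in the trifluoromethyl member, a chlorine atom in the chloro member. This position lies next to a reacting atom, with C9 bonded directly to C4, one end of the breaking C10-C4 bond.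

All barriers here are electronic energies in the gas phase; each structure is the one optimised at B3LYP-D3(BJ)/def2-SVP, whatever the level of its energy; either member's barrier starts from the reactant at its lowest located minimum; at 1.0 kcal/mol or less a gap counts as too close to call. At B3LYP/def2-SVP one finds a barrier of 48.8 kcal/mol for the trifluoromethyl member and of 51.3 kcal/mol for the chloro member, a gap of 2.5 kcal/mol with the trifluoromethyl member as the lower. At B3LYP-D3(BJ)/def2-SVP the calculation gives 48.4 kcal/mol for the trifluoromethyl member and 51.1 kcal/mol for the chloro member; between the two lies a gap of 2.7 kcal/mol, the trifluoromethyl member being the lower. The barriers move by -0.4 kcal/mol for the trifluoromethyl member and by -0.2 kcal/mol for the chloro member between B3LYP/def2-SVP and B3LYP-D3(BJ)/def2-SVP; taken as the chloro member's barrier less the trifluoromethyl member's, the gap is +2.5 kcal/mol at B3LYP/def2-SVP and +2.7 kcal/mol at B3LYP-D3(BJ)/def2-SVP, a move of 0.2 kcal/mol. Over 202 counted pairs, made of 139 reactions of this class, a single barrier moves by a median of 0.6 kcal/mol, the gap of a pair by a median of 0.2 kcal/mol, signs left aside; eight of ten gaps keep within 0.3 kcal/mol; 143 of the pairs have a gap that is called at B3LYP/def2-SVP: at B3LYP-D3(BJ)/def2-SVP the order is kept in 136 of these, turned round in none and too close to call in 7; the count holds this pair too. Where a further pair of the class comes in, the gap at B3LYP-D3(BJ)/def2-SVP is usually found within 0.3 kcal/mol of the gap at B3LYP/def2-SVP; a single barrier is another matter: its median move, 0.6 kcal/mol, is at least twice the gap's, 0.2 kcal/mol; how true either level is lies outside these numbers. Worked on this pair: a move of 0.2 kcal/mol, within the 0.3 kcal/mol that eight of ten keep; the order of the two holds, with the trifluoromethyl member the lower at B3LYP/def2-SVP as at B3LYP-D3(BJ)/def2-SVP.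

How often such an estimate holds was counted on some computed cases of the class; for further cases it may hold less often.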